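The forecaster saw the drawn structures, the bonds that change, the level and the medium, and it saw no number of the calculation. The reaction as drawn is `[Cl:3][c:1]1ncc(s1)CN1CCC(CC1)NCc1cccc(Cl)c1.C[S-:9]>>N1(Cc2cn[c:1]([S:9]C)s2)CCC(NCc2cccc(Cl)c2)CC1.[Cl-:3]`. The drawing shows an attack by an anionic nucleophile on a halogen-bearing aromatic carbon.

The substrate is a long molecule. A chlorobenzyl group sits on an amine nitrogen, that nitrogen sits on a piperidine ring, and a methylene link joins the piperidine nitrogen to a thiazole ring. C1 is the thiazole carbon that bears Cl3, between the ring nitrogen and the ring sulfur. The methanethiolate carries its negative charge on S9. Two bonds change: C1-S9 forms and C1-Cl3 breaks.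

The forecaster reasoned that the ring nitrogen would take up negative charge as S9 added to C1. It assumed that the side chain would be too remote to matter at C1. The forecaster concluded that a true anionic addition intermediate should be shallow or absent, since the ring carried only one such nitrogen and no nitro-type group. It thought that chloride would be a good leaving group. The forecaster pictured a single transition state. It expected addition to be well advanced there, and it expected C1-Cl3 to be clearly stretched.

For the barrier, the forecaster reasoned that the thiolate would be strongly held in the gas phase by the amine hydrogen and by polarized carbon-hydrogen bonds. It thought that part of this binding would have to be given up as charge moved onto the ring. It expected that disturbing the ring would cost energy as well. The forecaster judged that these costs would fix the height of the barrier.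

Now the calculation. A neural network potential named OrbMol v2 gave geometries and energies. Barriers count from the two partners' complex, as gas-phase free energy (1 atm, 298 K, Grimme's treatment of low modes).

For the step as a whole, the calculation gives a -16.3 kcal/mol reaction energy between the minima at either end, with the products still together as one complex. How high is the step? It has a barrier that comes to 22.4 kcal/mol. The blind guess of 16.0 kcal/mol for the barrier proved 6.4 kcal/mol too low. The barrier counts from a single arrangement and conformer of the partners, and a lower one may exist.

Next come the two bonds. Bond orders (Wiberg) and charges come from GFN2-xTB. The saddle point shows a C1-S9 bond order of 0.40 at the transition state beside a C1-Cl3 bond order of 0.93.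

The sulfur side shows C1-S9 at 1.74 Å at the product end of the path and C1-S9 at 2.38 Å at the saddle. The forecast of 2.22 Å for C1-S9 was 0.16 Å too short.

The chlorine side shows C1-Cl3 measuring 1.73 Å at the path's start and C1-Cl3 at 1.77 Å at the saddle. The forecast of 2.02 Å for C1-Cl3 proved 0.25 Å too long. The potential imitates ωB97M-V with def2-TZVPD. A fit to DFT on similar steps lowered the energy of the saddle point by three tenths of a kcal/mol.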